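A forecaster who sees only the structures has a drawing and a list of the bonds that change, along with the level and the medium in question. It has no energy, no distance and no charge from the calculation.

The drawing is `COC(OC)[CH2:5][OH:3].C1CC1[N:9]=[CH2:4]>>COC(OC)[CH:5]=[O:3].C1CC1[NH:9][CH3:4]`.

The step drawn here, read from left to right, is an uncatalysed transfer of two hydrogens from an alcohol to an imine.

Partner A is `COC([CH2:5][OH:3])OC`, which bears H5, H3, O3 and C5, and partner B is `[CH2:4]=[N:9]C1CC1`, which bears C4 and N9.

Partner A has a carbon with two methoxy groups on it, and that carbon is joined to C5. C5 bears O3, which carries H3, and C5 also bears H5 beside one further hydrogen that stays in place. Partner B has a three-membered carbon ring. That ring is joined to N9, and N9 is double-bonded to C4, a methylene end. Two bonds break, H5-C5 and O3-H3, and two form, H5-C4 and H3-N9. C5-O3 rises to a double bond and C4-N9 drops to a single bond. On the right of the drawing, N9 bears the former H3 and the ring and C4, and C4 has become a methyl group. The drawing cannot tell how high the climb is, how far apart the atoms stand at the top of it, or how far each bond has come by then.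

The forecaster reasoned that no acid, base or metal would be there to assist the step. It reasoned that charge separation in the transition state would be poorly stabilised. The forecaster thought the two methoxy groups would make H5 a poorer hydride donor and add a little to the barrier. The forecaster concluded with one figure for the barrier above the complex. The forecaster expected the transfer of H5 to be the harder part of the motion. H5 should stand near the midpoint of its path, roughly equidistant from C5 and C4, and the forecaster guessed a distance for each of the two bonds. The forecaster weighed the bonds traded on each side and expected a step close to thermoneutral. A transition state in the centre of the path should go with that.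

Now to the optimised structures, beginning with the hydrogen that travels between two carbons. On its way off C5, the path opens with an H5-C5 distance of 1.11 Å at the reactant end of the path and reaches an H5-C5 distance of 1.28 Å at the transition state.

The forecast of 1.33 Å for H5-C5 was 0.05 Å too long, which counts as a hit.

At the receiving carbon, the path closes with an H5-C4 distance of 1.11 Å at the product end of the path, and the saddle point itself has an H5-C4 distance of 1.50 Å at the transition state.

The forecast of 1.38 Å for H5-C4 was 0.12 Å too short.

The other hydrogen travels between two heteroatoms. Its bond to oxygen opens the path as an O3-H3 distance of 0.98 Å at the reactant end of the path and stands at the saddle point as an O3-H3 distance of 1.43 Å at the transition state. Its bond to nitrogen shows an H3-N9 distance of 1.12 Å, and the path closes with an H3-N9 distance of 1.02 Å at the product end of the path.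

Distances are one yardstick, and the electrons give another. The bond orders are of Wiberg's kind, in the IAO basis and the charges are IAO charges, at B3LYP-D3(BJ)/def2-SVP. Around H5, the saddle point carries an H5-C5 bond order of 0.57 at the transition state and an H5-C4 bond order of 0.35. Around H3, it carries an O3-H3 bond order of 0.24 and an H3-N9 bond order of 0.64. The two bonds between heavy atoms stand in the same structure with a C5-O3 bond order of 1.31 and a C4-N9 bond order of 1.42.

How far has each of the four come? H5-C5 has covered 39% of the way to its product bond order, and H5-C4 has covered 37% of the way to its product bond order. O3-H3 has covered 69% of the way to its product bond order, and H3-N9 has covered 68% of the way to its product bond order. O3-H3 is further along than H5-C5 at the transition state. At the transition state, H3-N9 is further along than H5-C4. On average the four forming and breaking bonds stand at 53% of their change in bond order at the transition state.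

The blind forecast that the transition state would be central holds: the saddle point is central.

That leaves the energy. Unless something else is named, an energy here is an electronic energy with zero-point energy at ωB97M-V/def2-TZVP on geometries from B3LYP-D3(BJ)/def2-SVP in the gas phase and a barrier is counted from the complex of the two partners. The path has a single stage. Between its two ends, the calculation arrives at a reaction energy that comes to 2.9 kcal/mol in electronic energy with zero-point energy between the minima at the two ends of the path at ωB97M-V/def2-TZVP//B3LYP-D3(BJ)/def2-SVP in the gas phase.

What does it cost to bend the two molecules into their shapes at the saddle point? The electronic distortion energy of partner B at B3LYP-D3(BJ)/def2-SVP in the gas phase, 9.1 kcal/mol, is smaller than that of partner A, 73.5 kcal/mol. Against this stands an electronic interaction energy of -61.7 kcal/mol between the two distorted partners at the transition state at B3LYP-D3(BJ)/def2-SVP in the gas phase.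

A chemist choosing a solvent will ask about the medium next. Going from the gas phase to the SMD (solvation model based on density) continuum model of toluene at B3LYP-D3(BJ)/def2-SVP, in electronic energy, moves the barrier, counted from the separated molecules, by 0.5 kcal/mol: the two values count as about the same. Going from the gas phase to the SMD (solvation model based on density) continuum model of acetonitrile at B3LYP-D3(BJ)/def2-SVP, in electronic energy, moves the barrier, counted from the separated molecules, by 0.3 kcal/mol: the two values count as about the same.

The same three structures can also be scored with other functionals, and the climb from the complex is the figure to look at. With the saddle point and the minima on both sides kept as optimised at B3LYP-D3(BJ)/def2-SVP, the barrier in electronic energy with zero-point energy above the complex of the two partners in the gas phase comes to 29.9 kcal/mol at B3LYP-D3(BJ)/def2-SVP, 32.8 kcal/mol at B3LYP/6-31G(d), 37.1 kcal/mol at M06-2X/def2-TZVP, 28.2 kcal/mol at PBE0-D3(BJ)/def2-SVP and 36.9 kcal/mol at ωB97M-V/def2-TZVP.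

The blind forecast of 31.0 kcal/mol for the barrier in electronic energy with zero-point energy above the complex of the two partners at ωB97M-V/def2-TZVP//B3LYP-D3(BJ)/def2-SVP in the gas phase was 5.9 kcal/mol too low.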